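Which bonds change between the two sides of the step `F[C:2][F:3].CC[C:4]#[C:9]Cl>>CC[C:4]1=[C:9](Cl)[C@@:2]1(F)[F:3]`, and what stands at the reacting atoms?

The step drawn here, read from left to right, is an addition of a singlet carbene to an alkyne (a cyclopropene forms).

Two bonds have to form, C2-C4 and C2-C9. No bond breaks outright, and C4-C9 drops from a triple bond to a double bond. The left side holds two molecules. One is difluorocarbene, in which C2 carries two fluorine atoms, F3 among them, and has no other neighbour. The other is an alkyne with a chain of four carbons: C4 bears an ethyl group, and C9 bears a chlorine atom. The right side holds one molecule, a cyclopropene with a ring of three carbons. In this product C2 has four neighbours: its two fluorine atoms, C4 and C9.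

All energies are electronic energies in the gas phase; the geometries come from B3LYP-D3(BJ)/def2-SVP and stay the same at both levels; by reaction energy is meant the difference between the separate, relaxed molecules of the two sides. This step's reaction energy reads -60.8 kcal/mol at B3LYP-D3(BJ)/def2-SVP and -54.3 kcal/mol at B3LYP-D3(BJ)/def2-TZVP, a shift of +6.5 kcal/mol. For this class (239 counted steps), shifts run from +6.8 kcal/mol to +9.2 kcal/mol in eight cases of ten, with a median of +8.1 kcal/mol; this step, one of those counted, lies under that span. For a further step in this class, the reaction energy at B3LYP-D3(BJ)/def2-TZVP is estimated as the one at B3LYP-D3(BJ)/def2-SVP plus 8.1 kcal/mol, usually to within 1.3 kcal/mol, as far as that span reaches from the median; it is the shift's spread that the margin measures: how near either level comes to the true value is another matter. Applied to this step, the rule turns -60.8 kcal/mol into -52.7 kcal/mol (plus 8.1 kcal/mol), against -54.3 kcal/mol at B3LYP-D3(BJ)/def2-TZVP; the difference, 1.6 kcal/mol, is outside the margin.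

How often such an estimate holds was counted on some computed cases of the class; for further cases it may hold less often.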